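What do the structures show? In `CO[C:4]1=[N:6][C@H:9](Br)[CH2:5]1>>CO[C:4](/[N:6]=[CH:9]/Br)=[CH2:5]` the left side holds a four-membered ring of C4, N6, C9 and C5. A methoxy group sits on C4, a bromine sits on C9, and C5 is a methylene between them. On the right side the chain is open, with the methoxy group still on C4 and the bromine still on C9. As drawn, from left to right, this step is a four-electron ring opening of a 1-azetine. Which bonds have to change? C5-C9 breaks, C5-C4 rises to a double bond, N6-C9 rises to a double bond, and C4-N6 drops to a single bond.

A barrier for this step means little until one knows where its structures came from. The saddle point and the minima on both sides were optimised at B3LYP-D3(BJ)/def2-SVP, and every other level here is a single point on those structures. That leaves four things to establish. How high is the saddle point at the level of the geometry? What does each of the other levels give on the same structures? What energy separates the two sides at each level? And how large is each shift, counted against the geometry's own level?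

Unless something else is named, an energy here is an electronic energy at B3LYP-D3(BJ)/def2-SVP in the gas phase, and a barrier is counted from the reactant at its lowest located minimum. Start with the geometry's own level, which returns a barrier in electronic energy above the reactant at its lowest located minimum at B3LYP-D3(BJ)/def2-SVP in the gas phase that comes to 32.9 kcal/mol. The same question now goes to the other levels, one name at a time. The first single point brings a barrier in electronic energy above the reactant at its lowest located minimum at B3LYP/6-31G(d)//B3LYP-D3(BJ)/def2-SVP in the gas phase that comes to 34.3 kcal/mol. Asked next, the same structures return a barrier in electronic energy above the reactant at its lowest located minimum at B3LYP-D3(BJ)/6-31G(d)//B3LYP-D3(BJ)/def2-SVP in the gas phase that comes to 34.2 kcal/mol. Then comes a barrier in electronic energy above the reactant at its lowest located minimum at M06-2X/def2-TZVP//B3LYP-D3(BJ)/def2-SVP in the gas phase that comes to 37.0 kcal/mol. The last single point yields a barrier in electronic energy above the reactant at its lowest located minimum at ωB97M-V/def2-TZVP//B3LYP-D3(BJ)/def2-SVP in the gas phase that comes to 37.4 kcal/mol.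

What separates the two sides in energy? The drawn structures cannot say, and each level has to be asked in turn. The geometry's own level returns a -0.6 kcal/mol reaction energy in electronic energy between the separate, relaxed molecules of the two sides at B3LYP-D3(BJ)/def2-SVP in the gas phase. The first single point brings a 2.1 kcal/mol reaction energy in electronic energy between the separate, relaxed molecules of the two sides at B3LYP/6-31G(d)//B3LYP-D3(BJ)/def2-SVP in the gas phase. Next comes a 2.3 kcal/mol reaction energy in electronic energy between the separate, relaxed molecules of the two sides at B3LYP-D3(BJ)/6-31G(d)//B3LYP-D3(BJ)/def2-SVP in the gas phase. Then comes a 3.3 kcal/mol reaction energy in electronic energy between the separate, relaxed molecules of the two sides at M06-2X/def2-TZVP//B3LYP-D3(BJ)/def2-SVP in the gas phase. The last single point yields a 5.5 kcal/mol reaction energy in electronic energy between the separate, relaxed molecules of the two sides at ωB97M-V/def2-TZVP//B3LYP-D3(BJ)/def2-SVP in the gas phase.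

One check remains: what does each single point amount to, set against the geometry's own level? The levels come in the same order as before. Taking the first, in electronic energy in the gas phase, the change from B3LYP-D3(BJ)/def2-SVP to B3LYP/6-31G(d)//B3LYP-D3(BJ)/def2-SVP raises the barrier, counted from the reactant at its lowest located minimum, by 1.4 kcal/mol. Taking the next, in electronic energy in the gas phase, the change from B3LYP-D3(BJ)/def2-SVP to B3LYP-D3(BJ)/6-31G(d)//B3LYP-D3(BJ)/def2-SVP raises the barrier, counted from the reactant at its lowest located minimum, by 1.2 kcal/mol. Then, in electronic energy in the gas phase, the change from B3LYP-D3(BJ)/def2-SVP to M06-2X/def2-TZVP//B3LYP-D3(BJ)/def2-SVP raises the barrier, counted from the reactant at its lowest located minimum, by 4.1 kcal/mol. And finally, in electronic energy in the gas phase, the change from B3LYP-D3(BJ)/def2-SVP to ωB97M-V/def2-TZVP//B3LYP-D3(BJ)/def2-SVP raises the barrier, counted from the reactant at its lowest located minimum, by 4.5 kcal/mol.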